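`C/[N+:3]([O-:7])=[CH:1]/C1CC1.[CH:8]#[CH:6]`

Start with the ring of five atoms in which the bonds change: C1, N3, O7, C6 and C8. Here is the reaction as drawn, with those labels on the atoms: `C/[N+:3]([O-:7])=[CH:1]/C1CC1.[CH:8]#[CH:6]>>C[N:3]1[O:7][CH:6]=[CH:8][C@H:1]1C1CC1`. As drawn, from left to right, this step is a 1,3-dipolar cycloaddition of a nitrone to an alkyne.

Read the left side with me. In the nitrone, C1 carries one hydrogen and a cyclopropyl group, and it is joined by a double bond to N3. N3 carries a methyl group and the formal positive charge, and O7 sits on N3 with the formal negative charge. In the alkyne, C8 and C6 are joined by a triple bond, and each carries one hydrogen.

Now go to the right side. C1-C8 is a new bond and O7-C6 is a new bond, so the two carbons of the alkyne are tied into the ring. C1-N3 drops to a single bond. C8-C6 is drawn as a double bond on the right, where the left has a triple bond. N3 and O7 stay joined, the methyl group stays on N3, and the cyclopropyl group stays on C1.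

Two definitions, and then we walk the path from the reactant end. Throughout, by bond order is meant the Wiberg bond order in the IAO basis, by charge the IAO charge. For the numbers, unless something else is named, an energy here is an electronic energy at B3LYP-D3(BJ)/def2-SVP in the gas phase and a barrier is counted from the complex of the two partners. Keep your eyes on C1 and C8, and on O7 and C6, as you go.

Where does the transition state lie? 38% of the stretch of the path in which the bonds change lies before the transition state. And what do you see between those atoms there? 38% of the way along the stretch of the path in which the bonds change, the electronic energy at B3LYP-D3(BJ)/def2-SVP in the gas phase lies 17.5 kcal/mol above the complex of the two partners; C1-C8 measures 2.21 Å (bond order 0.33), O7-C6 measures 2.10 Å (0.33).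

How high is that climb? The calculation gives a 17.5 kcal/mol barrier above the complex of the two partners, in electronic energy at B3LYP-D3(BJ)/def2-SVP in the gas phase, and beside it stands a 19.9 kcal/mol barrier above the complex of the two partners, in electronic energy at ωB97M-V/def2-TZVP//B3LYP-D3(BJ)/def2-SVP in the gas phase.

Is this transition state early or late? Early or late is judged here by the bond orders: on average the two forming bonds have come 31% of their way at the transition state (early under 40%, late over 60%), which makes it early; the place on the way, in per cent of the stretch, is a second measure. Along the path the bonds change in one stage.

Now go on along the path and look at C1-C8 and O7-C6 once again. 73% of the way along the stretch of the path in which the bonds change, the electronic energy at B3LYP-D3(BJ)/def2-SVP in the gas phase lies 4.2 kcal/mol below the complex of the two partners; C1-C8 measures 1.80 Å (bond order 0.80), O7-C6 measures 1.75 Å (0.76). The path goes on beyond the point at 73% of that stretch: the energy there is still 36.6 kcal/mol above the minimum at the product end of the path. For the whole step, you arrive at a reaction energy that comes to -40.8 kcal/mol between the minima at the two ends of the path, in electronic energy at B3LYP-D3(BJ)/def2-SVP in the gas phase.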